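Question: in the step `C1C[C:6](=[O+:9][O-:8])C1.CCOC(=O)C[SH:1]>>CCOC(=O)C[S:1][C:6]1([O:9][OH:8])CCC1`, what does each molecule bring, which bonds change, and what margin belongs on a further step of its class?

As drawn, from left to right, this step is an addition of the S-H bond of a single thiol molecule across a carbonyl oxide, computed in the gas phase.

At C6 of the carbonyl oxide sit two ring methylene groups and the oxygen O9, bound to C6 by a double bond. O9 carries a formal plus charge and is bound in turn to the terminal oxygen O8, which carries a formal minus charge and bears no hydrogen. The carbonyl oxide is built on a ring of four carbons. At S1 of the thiol sit H1 and a methylene group, and that methylene is bound to the carbonyl carbon of an ethyl ester group. The product side holds one neutral molecule. In it, C6-S1 is a new bond that joins the sulfur to the ring carbon. O8-H1 is the second new bond, and S1-H1 is lost: H1 passes from S1 to O8. C6-O9 drops to a single bond. S1 now stands between C6 and the methylene group of the ester side. O9 and O8 are drawn without formal charges, and they form a hydroperoxy group on C6.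

The two levels differ in how the energy is computed, not in the structures: the geometries are those of B3LYP-D3(BJ)/def2-SVP; all energies are electronic energies in the gas phase; each reaction energy is taken between the separate, relaxed molecules of the two sides. This step's reaction energy reads -46.1 kcal/mol at B3LYP/def2-SVP and -53.8 kcal/mol at B3LYP-D3(BJ)/def2-SVP: the reaction energy shifts by -7.7 kcal/mol. Among the 92 steps counted for this class, the shift has a median of -8.5 kcal/mol, eight of ten from -9.9 kcal/mol to -7.4 kcal/mol; among those counted, this step lies inside that span. For a further step in this class, the class's rule gives that step's reaction energy at B3LYP-D3(BJ)/def2-SVP as the one at B3LYP/def2-SVP less 8.5 kcal/mol, give or take 1.4 kcal/mol, as far as that span reaches from the median; such a margin covers the move from one level to the other and says nothing of the error left at the second. On this step: -46.1 kcal/mol less 8.5 kcal/mol gives -54.6 kcal/mol, against -53.8 kcal/mol at B3LYP-D3(BJ)/def2-SVP, a gap of 0.8 kcal/mol, inside the margin; taken over unchanged, the value at B3LYP/def2-SVP would lie 7.7 kcal/mol from the one at B3LYP-D3(BJ)/def2-SVP.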